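`[H]\N=[CH:7]/[N:4]=C\[CH:8]=[N:9]/C`

The ring of atoms in which the bonds change has four members at the saddle point, C7, N4, C8 and N9, and they belong to this step: `[H]\N=[CH:7]/[N:4]=C\[CH:8]=[N:9]/C>>[H]/N=[CH:7]\[N:9](C)[CH:8]1C=[N:4]1`. Two carbon-nitrogen bonds form, a carbon-nitrogen bond breaks and a carbon-nitrogen double bond becomes a single bond: this pattern the step shares with the other members of its class, steps that start from one molecule, all from a public data set, all recomputed at one level. For the class it counts which bonds change and which of them share an atom, nothing else in the molecule; no member has more than 10 non-hydrogen atoms. The reactant is an open chain of seven non-hydrogen atoms with three carbon-nitrogen double bonds along it. One end is a nitrogen bearing a hydrogen, double-bonded to C7. C7 bears one hydrogen and a single bond to N4. N4 has no substituent of its own and carries a double bond to an unlabelled carbon, which bears one hydrogen and is joined by a single bond to C8. C8 bears one hydrogen and is double-bonded to N9, and N9 bears a methyl group at the far end of the chain. Between these atoms, C8-N4 forms, C7-N9 forms, C7-N4 breaks, and C8-N9 drops to a single bond. New in the product is a three-membered ring of C8, N4 and the unlabelled carbon, with N4 double-bonded to that carbon. C8 now bears N4, N9, the ring carbon and its hydrogen. N9 now bears C7, C8 and the methyl group on single bonds, and C7 bears N9 in place of N4. One level throughout, B3LYP-D3(BJ)/def2-SVP, gas phase, geometries and harmonic frequencies included; in this class one molecule passes through the saddle point; each barrier is taken from the minimum at the reactant end of the path. To the electronic barrier is added the change in zero-point energy, the energy that a molecule's vibrations keep even at absolute zero. This step's barrier: 90.8 kcal/mol in electronic energy, 87.0 kcal/mol with zero-point energy; the correction is -3.8 kcal/mol. 97 of this class's steps give a median correction of -1.9 kcal/mol; their middle four fifths span -3.4 kcal/mol to -1.0 kcal/mol; the step told here lies under that range. A margin of 1.5 kcal/mol around the electronic barrier less 1.9 kcal/mol took in at least four in five of these steps: keep it for a further step. For this step the median correction gives 88.9 kcal/mol, the computed barrier 87.0 kcal/mol: a gap of 1.9 kcal/mol, outside the margin.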